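Let us take this case slowly. The forecaster saw only the structures and the bonds that change, and it saw no number of the calculation. Here is what you both have in front of you: `c1c(c(OC)cc2c1nc(/[C:3]([O:1][CH2:5][CH:8]=[CH2:9])=[CH:6]\CC(O)=O)[nH]2)OC>>[C:3]([C@@H:6](CC(=O)O)[CH2:9][CH:8]=[CH2:5])(c1[nH]c2cc(c(cc2n1)OC)OC)=[O:1]`

In kind, the step is a Claisen rearrangement of an allyl enol ether.

What can you read off the drawing? In the reactant, O1 joins C3 to the allyl chain C5, C8, C9. C3 carries a double bond to C6, and it also bears the fused ring with its two methoxy groups. C6 bears the side chain that ends in the acid group. Between the two drawings, C9-C6 forms and C5-O1 breaks. O1-C3 becomes a double bond and C3-C6 becomes single. C8-C5 rises to a double bond, and C9-C8 becomes single.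

So how large is the barrier, and how long are the two key bonds at the saddle point? The forecaster reasoned that the ring on C3 should ease the barrier by weakening the carbon-oxygen bond at the saddle point. The forecaster judged that the methoxy groups and the acceptor-like ring carbon would pull against each other, so the help should be limited. The forecaster argued that the ring nitrogen-hydrogen could add a little through contact with O1. The carboxymethyl group on C6 should have only a small effect. The forecaster concluded with one figure for the barrier. For the geometry, the forecaster expected the breaking C5-O1 bond to be stretched slightly beyond its length in the parent. The forecaster pictured the forming C9-C6 bond as long, in a loose and dissociative transition state.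

Now you turn to the calculation. The structures and energies come from OrbMol v2, a neural network potential. Gas-phase electronic energy is meant, measured from the reactant-side minimum.

How high is the climb? The calculation arrives at a barrier that comes to 25.4 kcal/mol. The blind guess of 26.0 kcal/mol for the barrier lay 0.6 kcal/mol too high. And the energy of the whole step? Here you find a -22.1 kcal/mol reaction energy from one end of the path to the other. A single starting conformer underlies the barrier.

Next, the bonds. The Wiberg bond orders were taken from GFN2-xTB. How far has each one changed at the transition state? The bonds that form and break appear as C9-C6 with a bond order of 0.33 in the transition state and C5-O1 with a bond order of 0.44. Around C3 the picture has C3-C6 with a bond order of 1.41 and O1-C3 with a bond order of 1.34. In the allyl chain you read C8-C5 with a bond order of 1.39 and C9-C8 with a bond order of 1.54.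

What about the lengths? Take the bond that breaks, which shows C5-O1 at 1.45 Å in the path's first minimum and C5-O1 measuring 1.91 Å in the transition structure. The guess of 2.00 Å for C5-O1 ended up 0.09 Å too long. The bond that forms shows C9-C6 measuring 1.53 Å in the path's last minimum and C9-C6 measuring 2.25 Å at the saddle. The guess of 2.32 Å for C9-C6 lay 0.07 Å too long. The potential aims to copy ωB97M-V with def2-TZVPD. One shift fitted to DFT on similar steps lowered the energy of the saddle point by three tenths of a kcal/mol.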